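Two structures set the case. The three-atom partner `[CH:2]#[N+:9][S-:8]` has C2 carrying a single hydrogen, N9 in the middle bearing a formal positive charge, and S8 at the other end bearing a formal negative charge. The alkene `C[C:7](C)=[CH:3]c1ccc(Cl)cc1` has two ends that differ as drawn. C7 carries two methyl groups and no hydrogen, while C3 carries one hydrogen and the para-chlorophenyl group.

Each end of the three-atom partner must find an end of the alkene, and that gives a fork with two possible pairings. On the methyl-bearing carbon at carbon path, C2-C7 forms and S8-C3 forms, as in `[CH:2]#[N+:9][S-:8].C[C:7](C)=[CH:3]c1ccc(Cl)cc1>>C[C:7]1(C)[CH:2]=[N:9][S:8][C@H:3]1c1ccc(Cl)cc1`. On the methyl-bearing carbon at sulfur path, C2-C3 forms and S8-C7 forms, as in `[CH:2]#[N+:9][S-:8].C[C:7](C)=[CH:3]c1ccc(Cl)cc1>>C[C:7]1(C)[S:8][N:9]=[CH:2][C@H:3]1c1ccc(Cl)cc1`. In both, C7-C3 drops to a single bond and C2-N9 drops from a triple to a double bond. Either pairing closes a ring of five atoms with sulfur and nitrogen side by side. The products are `CC1(C)C=NS[C@H]1c1ccc(Cl)cc1` and `CC1(C)SN=C[C@H]1c1ccc(Cl)cc1`. They differ in what stands next to sulfur: the benzylic carbon with its aryl group in one, the carbon with the two methyl groups in the other.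

The forecaster reasoned that a short carbon-carbon bond to C7 would bring the two methyl groups close to the forming bond. The forecaster thought that sulfur would form long bonds and keep C7 at a comfortable distance; it thought that the aryl group would be easily accommodated beside the small C2 end. The forecaster reasoned that the bond to C2 would develop ahead of the other and that positive character would build at the remaining alkene carbon. The forecaster argued that the nucleophilic S8 would then close on that carbon. The forecaster judged that C7 would bear such character well with its two methyl groups, and that C3 would bear it less well with its chloro-deactivated ring. The forecaster expected that the methyl-bearing carbon at sulfur path would have the lower barrier, and that the other path would lie above it by a clear but moderate gap.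

What follows is electronic energy at ωB97M-V/def2-TZVP on geometries from B3LYP-D3(BJ)/def2-SVP in the gas phase wherever nothing else is named, with each barrier counted from the separated molecules. The blind forecast that the methyl-bearing carbon at sulfur path would have the lower barrier holds: the barrier in electronic energy above the separated molecules at ωB97M-V/def2-TZVP//B3LYP-D3(BJ)/def2-SVP in the gas phase on the methyl-bearing carbon at sulfur path, 10.1 kcal/mol, is lower than that on the methyl-bearing carbon at carbon path, 12.0 kcal/mol. The blind forecast of 2.5 kcal/mol for the gap by which the methyl-bearing carbon at sulfur path would lie below the other, both barriers taken in electronic energy above the separated molecules at ωB97M-V/def2-TZVP//B3LYP-D3(BJ)/def2-SVP in the gas phase, came out 0.6 kcal/mol too large, which counts as a hit.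

What do the two saddle points look like? Lengths and bond orders describe them, and the bond orders are of Wiberg's kind, in the IAO basis, at B3LYP-D3(BJ)/def2-SVP. The optimised structure on the first path has lengths of 2.19 Å for C2-C7 and 2.97 Å for S8-C3 at the transition state of the methyl-bearing carbon at carbon path. C2-C7 stands at 30% of its change in bond order, and S8-C3 stands at 21% of its change in bond order. The counterpart structure has lengths of 2.20 Å for C2-C3 and 2.86 Å for S8-C7 at the transition state of the methyl-bearing carbon at sulfur path. C2-C3 stands at 30% of its change in bond order, and S8-C7 stands at 23% of its change in bond order. The transition state is early in both paths.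

The methyl-bearing carbon at sulfur path is favoured over the methyl-bearing carbon at carbon path, of the paths computed: the barrier in electronic energy above the separated molecules at ωB97M-V/def2-TZVP//B3LYP-D3(BJ)/def2-SVP in the gas phase of the methyl-bearing carbon at sulfur path lies 1.9 kcal/mol below that of the methyl-bearing carbon at carbon path.

The products give a comparison of their own: the reaction energy in electronic energy between the separate, relaxed molecules of the two sides at ωB97M-V/def2-TZVP//B3LYP-D3(BJ)/def2-SVP in the gas phase on the methyl-bearing carbon at carbon path, -51.3 kcal/mol, and that on the methyl-bearing carbon at sulfur path, -51.6 kcal/mol, are about the same. One further pair of barriers remains: the barrier in electronic energy above the separated molecules at B3LYP-D3(BJ)/def2-SVP in the gas phase on the methyl-bearing carbon at carbon path, 6.1 kcal/mol, and that on the methyl-bearing carbon at sulfur path, 5.2 kcal/mol, are about the same.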